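Which atoms join when this nitrile oxide meets this alkyne, and what stands at those atoms?

Start with the groups at the reacting atoms, read off the two sides as drawn: `Fc1ccccc1[C:6]#[N+:7][O-:8].COC[C:4]#[CH:9]>>COC[c:4]1[o:8][n:7][c:6](-c2ccccc2F)[cH:9]1`.

As drawn, from left to right, this step is a 1,3-dipolar cycloaddition of a nitrile oxide to an alkyne.

The left side holds two molecules. The nitrile oxide `[O-:8][N+:7]#[C:6]c1ccccc1F` is a linear chain of three atoms, C6, N7 and O8, with a triple bond between C6 and N7, a formal plus charge on N7 and a formal minus charge on O8. C6 carries a benzene ring, and that ring has a fluorine on the carbon ortho to its point of attachment. O8 carries nothing beyond N7. The alkyne `[CH:9]#[C:4]COC` has a triple bond between C4 and C9. Its two ends differ: C9 is a terminal carbon with one hydrogen, and C4 carries a methoxymethyl group, a methylene joined to the oxygen of a methyl ether.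

The right side holds one molecule, the isoxazole `COC[c:4]1[cH:9][c:6](-c2ccccc2F)[n:7][o:8]1`, with a ring of five atoms in the sequence O8, N7, C6, C9, C4. Two bonds are new. C6-C9 forms between the carbon with the fluorinated benzene ring and the carbon with the hydrogen. O8-C4 forms between the oxygen and the carbon with the methoxymethyl group. No pair of bonded atoms comes apart, but C6-N7 and C9-C4 are triple bonds no longer: both now stand in the ring. The formal charges on N7 and O8 are gone, and the product is drawn neutral at every atom.

All energies are electronic energies in the gas phase; both levels are run on one set of geometries, from B3LYP-D3(BJ)/def2-SVP; each reaction energy is taken between the separate, relaxed molecules of the two sides. The reaction energy of this step is -77.6 kcal/mol at B3LYP/def2-SVP, -83.6 kcal/mol at B3LYP-D3(BJ)/def2-SVP: a shift of -6.0 kcal/mol. Within the class, over 231 counted steps, the shift has a median of -7.0 kcal/mol, eight of ten from -8.5 kcal/mol to -5.4 kcal/mol; this step is among those counted and lies inside that span. With a further step of this class in hand, the class's rule gives its reaction energy at B3LYP-D3(BJ)/def2-SVP as the one at B3LYP/def2-SVP less 7.0 kcal/mol, give or take 1.6 kcal/mol, as far as that span reaches from the median; the margin tells how well the one level can stand in for the other in this class, not how accurate either is. Applied to this step, the rule turns -77.6 kcal/mol into -84.6 kcal/mol (less 7.0 kcal/mol); the calculation at B3LYP-D3(BJ)/def2-SVP has -83.6 kcal/mol, 1.0 kcal/mol away, inside the margin.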